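A: Start with what sits on the reacting atoms in `COC[N+:2]([BH3-:8])=[C:7](C)C>>COC[N:2]([BH2:8])[CH:7](C)C`. N2 carries the methoxymethyl group and the boron B8; C7 carries two methyl groups; B8 holds H8 and two further hydrogens.

B: And the formal charges as drawn?

A: On the left, N2 is positive and B8 is negative. On the right, both are neutral.

B: Which bonds change in the drawing?

A: H8-C7 forms, B8-H8 breaks, and C7-N2 drops to a single bond.

B: What name does the step go by?

A: The step drawn here, read from left to right, is a hydride shift from boron to carbon in the Lewis adduct of a borane and an imine. The step starts from the Lewis adduct of the borane and the imine, and the B-N bond stays; the saddle point and the path are computed here for that adduct alone, in the gas phase.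

B: Then the questions. How high is the saddle point, and what happens to that height when the kind of energy or the level changes?

A: For the numbers, unless the sentence names something else, read every energy as electronic energy at ωB97M-V/def2-TZVP on geometries from B3LYP-D3(BJ)/def2-SVP in the gas phase and every barrier as measured from the reactant at its lowest located minimum. The calculation gives a barrier of 24.3 kcal/mol in electronic energy above the reactant at its lowest located minimum at ωB97M-V/def2-TZVP//B3LYP-D3(BJ)/def2-SVP in the gas phase.

B: That is the bare electronic energy. What comes with zero-point energy added?

A: Next comes a barrier of 23.4 kcal/mol in electronic energy with zero-point energy above the reactant at its lowest located minimum at ωB97M-V/def2-TZVP//B3LYP-D3(BJ)/def2-SVP in the gas phase.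

B: And the enthalpy?

A: For enthalpy, the step has a barrier of 22.8 kcal/mol in enthalpy above the reactant at its lowest located minimum at ωB97M-V/def2-TZVP//B3LYP-D3(BJ)/def2-SVP in the gas phase.

B: What is the quantity that enters a rate constant?

A: It is the height of the saddle point over the reactant minimum once the thermal and entropic terms of both are counted.

B: Take the harmonic treatment of the vibrations to begin with.

A: That treatment yields a barrier of 24.5 kcal/mol in free energy (harmonic, 1 atm) above the reactant at its lowest located minimum at ωB97M-V/def2-TZVP//B3LYP-D3(BJ)/def2-SVP in the gas phase.

B: And with the low modes handled separately?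

A: The same saddle point then has a barrier of 24.1 kcal/mol in free energy (low modes after Grimme, 1 atm) above the reactant at its lowest located minimum at ωB97M-V/def2-TZVP//B3LYP-D3(BJ)/def2-SVP in the gas phase.

B: Now change the standard state to the molar one.

A: The harmonic route has a barrier of 24.5 kcal/mol in free energy (harmonic, 1 M) above the reactant at its lowest located minimum at ωB97M-V/def2-TZVP//B3LYP-D3(BJ)/def2-SVP in the gas phase. The low-mode route has a barrier of 24.1 kcal/mol in free energy (low modes after Grimme, 1 M) above the reactant at its lowest located minimum at ωB97M-V/def2-TZVP//B3LYP-D3(BJ)/def2-SVP in the gas phase.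

B: Back to electronic energy. What do other levels give on the same geometries?

A: On the geometries optimised at B3LYP-D3(BJ)/def2-SVP, the saddle point's and those of the minima on both sides, the barrier in electronic energy above the reactant at its lowest located minimum in the gas phase comes to 26.0 kcal/mol at B3LYP-D3(BJ)/def2-SVP, 24.3 kcal/mol at M06-2X/6-311+G(d,p), 24.0 kcal/mol at PBE0-D3(BJ)/def2-SVP, 24.8 kcal/mol at ωB97X-D/6-311+G(d,p) and 24.3 kcal/mol at ωB97M-V/def2-TZVP.

B: Take them one at a time against the level of the geometries.

A: From B3LYP-D3(BJ)/def2-SVP to M06-2X/6-311+G(d,p)//B3LYP-D3(BJ)/def2-SVP the barrier, counted from the reactant at its lowest located minimum, falls by 1.7 kcal/mol; both barriers are in electronic energy in the gas phase.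

B: The next one?

A: From B3LYP-D3(BJ)/def2-SVP to PBE0-D3(BJ)/def2-SVP//B3LYP-D3(BJ)/def2-SVP the barrier, counted from the reactant at its lowest located minimum, falls by 2.0 kcal/mol; both barriers are in electronic energy in the gas phase.

B: And the remaining one?

A: From B3LYP-D3(BJ)/def2-SVP to ωB97X-D/6-311+G(d,p)//B3LYP-D3(BJ)/def2-SVP the barrier, counted from the reactant at its lowest located minimum, falls by 1.2 kcal/mol; both barriers are in electronic energy in the gas phase.

B: Where does the step lead?

A: The step ends with a reaction energy that comes to -25.1 kcal/mol in electronic energy between the minima at the two ends of the path at B3LYP-D3(BJ)/def2-SVP in the gas phase. The path shows a reaction energy that comes to -25.2 kcal/mol in electronic energy between the minima at the two ends of the path at ωB97M-V/def2-TZVP//B3LYP-D3(BJ)/def2-SVP in the gas phase.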